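Which bonds have to be made and broken? You find them by reading the labels across the arrow of `CC(=O)[C@:6](C)([CH3:1])[Se@:3](C)=[O:9]>>CC(=O)[C:6](C)=[CH2:1].C[Se:3][OH:9]`. As drawn, from left to right, this step is a selenoxide syn elimination. On the left you have one molecule, a selenoxide: Se3 carries a methyl group, a double bond to O9 and a single bond to C6. What does C6 carry? An acetyl group, a methyl group and C1, a methyl carbon that holds H1. On the right you have two molecules. One is a ketone with a carbon-carbon double bond: its acetyl group stands on C6, and C1 is a methylene end. The other is a small selenium compound: a methyl group on Se3, Se3 bound to O9, and O9 bearing the former H1. What is new on that side? H1-O9 forms, and C1-C6 rises to a double bond. What is gone? H1-C1 breaks, C6-Se3 breaks, and Se3-O9 drops to a single bond. H1 passes from C1 to O9. The reacting atoms form a ring of five atoms at the transition state. Only the level of the energy changes: the geometries are those of B3LYP-D3(BJ)/def2-SVP; the comparison is of electronic energies in the gas phase; each reaction energy is taken between the separate, relaxed molecules of the two sides. From B3LYP/def2-SVP to B3LYP-D3(BJ)/def2-SVP this step's reaction energy goes from -5.1 kcal/mol to 4.6 kcal/mol: a shift of +9.7 kcal/mol; so the reaction energy changes sign with the level. For this class (99 counted steps), the shift has a median of +8.2 kcal/mol, eight of ten from +6.4 kcal/mol to +11.7 kcal/mol; this step is among those counted and lies inside that span. With a further step of this class in hand, its reaction energy at B3LYP/def2-SVP plus 8.2 kcal/mol stands for the one at B3LYP-D3(BJ)/def2-SVP, usually to within 3.5 kcal/mol, as far as that span reaches from the median; it is the shift's spread that the margin measures: how near either level comes to the true value is another matter. On this step: -5.1 kcal/mol plus 8.2 kcal/mol gives 3.1 kcal/mol, against 4.6 kcal/mol at B3LYP-D3(BJ)/def2-SVP, 1.5 kcal/mol away, inside the margin.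

How often such an estimate holds was counted on some computed cases of the class; for further cases it may hold less often.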